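A: We start at the reactant end of the path, where every bond stands as drawn. The whole step reads `[OH+]=C([C:4](F)=[CH2:5])/[CH:2]=[CH:3]/Cl>>OC1=[CH:2][C@H:3](Cl)[CH2:5][C+:4]1F`.

B: Walk me through the cation on the left. What hangs on what?

A: The central carbon has no label. It carries the oxygen, which bears a hydrogen and the formal positive charge, and it carries two arms. One arm runs from C4, which bears fluorine, to the methylene end C5. The other runs from C2 to C3, and C3 bears chlorine. Each arm holds a carbon-carbon double bond.

B: So C2 and C4 are the neighbours of the central carbon, and C3 and C5 are the outer ends?

A: Yes, and the outer ends are the atoms that meet.

B: And on the right?

A: The product as drawn holds a five-membered ring, with the hydroxyl group still on the unlabelled carbon. The formal positive charge now stands on C4, next to fluorine. C3 is now a stereocentre with hydrogen and chlorine on it.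

B: Which bonds change, then?

A: C5-C3 forms and closes the ring. C5-C4 drops to a single bond, C2-C3 drops to a single bond, the bond from the central carbon to C2 rises to a double bond, and the carbon-oxygen bond drops to a single bond. As drawn, from left to right, this step is a Nazarov cyclisation.

B: Let us follow C5 and C3 along the path. On what terms do the numbers come?

A: What follows is electronic energy at B3LYP-D3(BJ)/def2-SVP in the gas phase wherever nothing else is named, with each barrier counted from the minimum at the reactant end of the path. The bond orders are of Wiberg's kind, in the IAO basis.

B: Take C5 and C3 on the climb. Where do they stand?

A: 26% into the stretch of the path in which the bonds change, the electronic energy at B3LYP-D3(BJ)/def2-SVP in the gas phase stands at 14.8 kcal/mol above the minimum at the reactant end of the path; C5-C3 is 2.45 Å long (bond order 0.16).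

B: Where does the transition state lie?

A: The transition state lies at 52% of the stretch of the path in which the bonds change.

B: How high is that saddle point?

A: The climb comes out as a 19.6 kcal/mol barrier in electronic energy above the minimum at the reactant end of the path at B3LYP-D3(BJ)/def2-SVP in the gas phase. Beside it stands an 18.4 kcal/mol barrier in electronic energy above the minimum at the reactant end of the path at ωB97M-V/def2-TZVP//B3LYP-D3(BJ)/def2-SVP in the gas phase.

B: How far has the bond change come at the transition state?

A: Judged by how far the bond change has come at the transition state, 43% (under 40% early, over 60% late), the transition state is central; the per cent of the stretch says where it lies on the way, which is another measure.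

B: And C5-C3 by itself: where does it reach the middle of its change?

A: C5-C3 reaches half of its change at 56% of the stretch of the path in which the bonds change. Along the path the bonds change in one stage.

B: Where do C5 and C3 stand on the far side of the saddle point?

A: 76% into the stretch of the path in which the bonds change, the electronic energy at B3LYP-D3(BJ)/def2-SVP in the gas phase stands at 11.4 kcal/mol above the minimum at the reactant end of the path; C5-C3 is 1.74 Å long (bond order 0.81). At 76% of that stretch the path is not yet at its end: the energy there lies 11.3 kcal/mol above the minimum at the product end of the path. The calculation gives a reaction energy of 0.1 kcal/mol in electronic energy between the minima at the two ends of the path at B3LYP-D3(BJ)/def2-SVP in the gas phase. On the same geometries ωB97M-V/def2-TZVP gives this step a reaction energy of -4.2 kcal/mol. Whether the step is uphill or downhill therefore depends on the level.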